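The question: how high is the barrier of `C[N-:3][N+:1]#[C:4]c1ccccc1.C[C:7]#[CH:6]>>C[n:3]1[n:1][c:4](-c2ccccc2)[c:7](C)[cH:6]1`, and how does its value depend on the kind of energy and on the level of theory?

In the dipole, a phenyl group sits on C4 and a methyl group on N3, with N1 between them. N3 bears the formal negative charge and N1 the formal positive charge. In the alkyne, C7 carries a methyl group and C6 a hydrogen. C4-C7 forms and N3-C6 forms in the same step, so the phenyl group and the alkyne's methyl group end on adjacent ring atoms. The product holds a five-membered ring with two adjacent nitrogen atoms.

The step drawn here, read from left to right, is a 1,3-dipolar cycloaddition of a nitrile imine to an alkyne.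

The forecaster reasoned that the phenyl group on C4 would spread out the dipole and lower its reactivity a little. The forecaster thought that the methyl group on N3 would have little electronic effect. It expected the two substituents on neighbouring ring atoms and an orbital mismatch to make this orientation harder than the alternative. The forecaster reasoned that two pi bonds would be traded for two new sigma bonds and an aromatic ring, so the reaction energy should be negative.

Now the energies. Here the level is ωB97M-V/def2-TZVP//B3LYP-D3(BJ)/def2-SVP in the gas phase, energies are told in electronic energy and a barrier is measured from the complex of the two partners, save where something else is named. The calculation gives a 14.0 kcal/mol barrier above the complex of the two partners, in electronic energy at ωB97M-V/def2-TZVP//B3LYP-D3(BJ)/def2-SVP in the gas phase. The blind forecast of 13.0 kcal/mol for the barrier in electronic energy above the complex of the two partners at ωB97M-V/def2-TZVP//B3LYP-D3(BJ)/def2-SVP in the gas phase proved 1.0 kcal/mol too low, which counts as a hit.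

Zero-point energy comes in next and yields a 14.2 kcal/mol barrier above the complex of the two partners, in electronic energy with zero-point energy at ωB97M-V/def2-TZVP//B3LYP-D3(BJ)/def2-SVP in the gas phase. The barrier, counted from the complex of the two partners, moves by 0.2 kcal/mol when electronic energy with zero-point energy takes the place of electronic energy at B3LYP-D3(BJ)/def2-SVP in the gas phase: the two values count as about the same. Enthalpy is the next kind, with a 13.1 kcal/mol barrier above the complex of the two partners, in enthalpy at ωB97M-V/def2-TZVP//B3LYP-D3(BJ)/def2-SVP in the gas phase. The barrier, counted from the complex of the two partners, moves by 0.9 kcal/mol when enthalpy takes the place of electronic energy at B3LYP-D3(BJ)/def2-SVP in the gas phase: the two values count as about the same.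

The next quantity is the height that enters the rate constant of a step. The harmonic treatment gives a 17.1 kcal/mol barrier above the complex of the two partners, in free energy (harmonic, 1 atm) at ωB97M-V/def2-TZVP//B3LYP-D3(BJ)/def2-SVP in the gas phase. The barrier, counted from the complex of the two partners, rises by 3.1 kcal/mol when free energy (harmonic, 1 atm) takes the place of electronic energy at B3LYP-D3(BJ)/def2-SVP in the gas phase. The treatment of low modes after Grimme leaves a 15.7 kcal/mol barrier above the complex of the two partners, in free energy (low modes after Grimme, 1 atm) at ωB97M-V/def2-TZVP//B3LYP-D3(BJ)/def2-SVP in the gas phase. The barrier, counted from the complex of the two partners, rises by 1.7 kcal/mol when free energy (low modes after Grimme, 1 atm) takes the place of electronic energy at B3LYP-D3(BJ)/def2-SVP in the gas phase. The change of standard state gives a 17.1 kcal/mol barrier above the complex of the two partners, in free energy (harmonic, 1 M) at ωB97M-V/def2-TZVP//B3LYP-D3(BJ)/def2-SVP in the gas phase. With low modes after Grimme, that standard state gives a 15.7 kcal/mol barrier above the complex of the two partners, in free energy (low modes after Grimme, 1 M) at ωB97M-V/def2-TZVP//B3LYP-D3(BJ)/def2-SVP in the gas phase.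

The same geometries can also be taken to other levels. With the saddle point and the minima on both sides kept as optimised at B3LYP-D3(BJ)/def2-SVP, the barrier in electronic energy above the complex of the two partners in the gas phase comes to 12.1 kcal/mol at B3LYP-D3(BJ)/def2-SVP, 15.5 kcal/mol at M06-2X/def2-TZVP, 14.5 kcal/mol at ωB97X-D/def2-SVP, 15.4 kcal/mol at ωB97X-D/def2-TZVP and 14.0 kcal/mol at ωB97M-V/def2-TZVP. Each of these can be set against the geometry's own level. With B3LYP-D3(BJ)/def2-SVP as the reference, M06-2X/def2-TZVP//B3LYP-D3(BJ)/def2-SVP gives a barrier, counted from the complex of the two partners, that is 3.4 kcal/mol higher, in electronic energy in the gas phase. Likewise, with B3LYP-D3(BJ)/def2-SVP as the reference, ωB97X-D/def2-SVP//B3LYP-D3(BJ)/def2-SVP gives a barrier, counted from the complex of the two partners, that is 2.4 kcal/mol higher, in electronic energy in the gas phase. In the same way, with B3LYP-D3(BJ)/def2-SVP as the reference, ωB97X-D/def2-TZVP//B3LYP-D3(BJ)/def2-SVP gives a barrier, counted from the complex of the two partners, that is 3.3 kcal/mol higher, in electronic energy in the gas phase.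

The step leads to the ring `Cc1cn(C)nc1-c1ccccc1`. The geometry's own level returns a -102.8 kcal/mol reaction energy between the minima at the two ends of the path, in electronic energy at B3LYP-D3(BJ)/def2-SVP in the gas phase. The step closes with a -106.1 kcal/mol reaction energy between the minima at the two ends of the path, in electronic energy at ωB97M-V/def2-TZVP//B3LYP-D3(BJ)/def2-SVP in the gas phase. The blind forecast of -76.0 kcal/mol for the reaction energy in electronic energy between the minima at the two ends of the path at ωB97M-V/def2-TZVP//B3LYP-D3(BJ)/def2-SVP in the gas phase proved 30.1 kcal/mol too high.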